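How high is the barrier to turning the amide bond at the diethyl end of this compound? The drawing gives the setting: `CCN(c1cccn2c(=O)c(O)c(C(=O)NCc3ccc(F)cc3)nc12)[C:4](=O)[C:5](=[O:3])[N:6]([CH2:1][CH3:2])[CH2:7]C`. The moving part is C5-N6, which joins the carbonyl carbon C5, bearing O3, to nitrogen N6 with its two ethyl groups, one through C1 and one through C7. C5 is bonded directly to C4, a second carbonyl carbon, and C4 leads to a further amide nitrogen with its own ethyl group and a fused pair of six-membered rings, one of which carries the fluorobenzyl amide side chain. No bond forms or breaks: this is a rotation about the carbon-nitrogen bond in a tertiary amide. The atoms to follow are O3, C1 and C7, which lie around this bond. A neural network potential named OrbMol v2 yielded energies and geometries.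

The forecaster began from a planar nitrogen N6, conjugated with the C5 carbonyl, with C1 beside O3 and C7 beside C4. It reasoned that the neighbouring carbonyl at C4 withdrew electrons, which made C5 more demanding of the nitrogen lone pair and pushed the barrier upward. Crowding, it judged, pulled the other way: the two carbonyl planes were taken to sit roughly perpendicular, and the ethyl group near C4 strained the ground state, so that twisting released some of that strain. On balance it placed the barrier slightly below that of an ordinary tertiary amide in the gas phase, with a pyramidal nitrogen at the saddle and the lone pair turned away from O3. The end state, it noted, simply swapped two identical ethyl groups, leaving only the twist of the two-carbonyl unit, the ethyl conformations and the remote asymmetric surroundings to separate the ends, and it settled on a small positive difference. For the axis it foresaw a clear stretch at the saddle as resonance was lost.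

Barriers start from the starting form, in gas-phase electronic energy, where nothing else is named. The calculation assigns this rotation an 18.8 kcal/mol barrier in electronic energy. A single starting conformer lies behind the barrier. The guess for the barrier in electronic energy, 14.0 kcal/mol, came out 4.8 kcal/mol too low. Only one of the two paths over the top was followed. With thermal terms added, the same step carries a barrier of 19.5 kcal/mol in free energy at 298 K, low modes treated after Grimme.

The geometry along the path begins with the axis itself. C5-N6 comes to 1.42 Å in the transition state, against 1.35 Å in the first minimum and 1.35 Å in the second minimum. For the axis at the saddle point the forecast was 1.44 Å, 0.02 Å too long. The sum of the three bond angles at N6 moves from 359° through about 335° at the saddle point to 359°. The bonds around the carbonyl carbon take part as well. C5-O3 goes from 1.22 Å in the first minimum to 1.20 Å in the transition structure and to 1.22 Å in the second minimum. C5-C4 stands at 1.55 Å in the transition structure, against 1.54 Å in the first minimum and 1.54 Å in the second minimum. The torsions trace the course of the turn. At the transition state the torsion angle O3-C5-N6-C7 comes to 63°; it is about 180° in the first minimum and about 0° in the second minimum. At the saddle point the torsion angle O3-C5-N6-C1 comes to -65°; it is about -10° in the first minimum and about -170° in the second minimum. At the saddle point C1 and C7 straddle the carbonyl plane and lean toward O3. Motion spreads beyond the axis, into the ethyl groups and the far half of the molecule. In the first minimum the torsion C7-N6-C1-C2 is about 85°, at the saddle point 165°, in the second minimum about -105°. A turn about N6-C1 comes with the motion. The group joined through C5-C4 turns as well. The potential imitates ωB97M-V in def2-TZVPD.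

The two ends can now be set side by side. The side of O3 is held by C1 in the first minimum and by C7 in the second minimum. C1 and C7 are alike in the drawing, so any gap between the ends comes from the shape of the rest. Counted from the start, the final form is 4.3 kcal/mol higher in electronic energy. On end minus start in electronic energy the forecaster offered 0.3 kcal/mol, which is 4.0 kcal/mol too low. The same comparison with thermal terms follows. In free energy at 298 K the end lies at 5.0 kcal/mol against the start. The profile then gives a barrier of 14.5 kcal/mol in electronic energy for the way back.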